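`COB(OC)[C:6]1=[CH:1][C@@H:5]2[CH:9]=[C:2](C)[C@H:4]1[O:11][C:10]2=O`

Which groups sit on and beside the reacting atoms? C4 carries the bridge oxygen O11. One neighbour of C4 is C6, which bears the dimethoxyboryl group, and the other is C2, which bears the methyl group. C5 carries the carbonyl carbon C10, and its ring neighbours are the CH carbons C1 and C9.

What does the step do to these atoms? The reaction as drawn is `COB(OC)[C:6]1=[CH:1][C@@H:5]2[CH:9]=[C:2](C)[C@H:4]1[O:11][C:10]2=O>>COB(OC)[c:6]1[cH:4][c:2](C)[cH:9][cH:5][cH:1]1.O=[C:10]=[O:11]`. As drawn, from left to right, this step is a retro-Diels-Alder loss of carbon dioxide from the bicyclic adduct of a 2-pyrone and an alkyne. C5-C10 and C4-O11 break. The six-membered carbon ring ends as a benzene ring, and the bridge leaves as carbon dioxide.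

How much energy should this release, and how high should the climb be? The forecaster reasoned that three things should help: the release of the bicyclic bridge, the aromatic ring gained and the stability of carbon dioxide. It reasoned that the two new pi bonds would only partly repay the two lost sigma bonds. It expected a strongly downhill step, though not an extravagant one. The forecaster reasoned that the saddle point should already share the delocalization of the product, and it expected the barrier to be lowered by this.

How high is the climb in the calculation? Barriers are counted from the reactant at its lowest located minimum; unless something else is named they are given in electronic energy, in the gas phase, at ωB97M-V/def2-TZVP//B3LYP-D3(BJ)/def2-SVP. The calculation gives a 20.6 kcal/mol barrier in electronic energy above the reactant at its lowest located minimum at ωB97M-V/def2-TZVP//B3LYP-D3(BJ)/def2-SVP in the gas phase. The blind forecast of 27.0 kcal/mol for the barrier in electronic energy above the reactant at its lowest located minimum at ωB97M-V/def2-TZVP//B3LYP-D3(BJ)/def2-SVP in the gas phase came out 6.4 kcal/mol too high.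

What do the other kinds of energy make of the same saddle point? Adding the zero-point energy gives an 18.9 kcal/mol barrier in electronic energy with zero-point energy above the reactant at its lowest located minimum at ωB97M-V/def2-TZVP//B3LYP-D3(BJ)/def2-SVP in the gas phase. Going from electronic energy to electronic energy with zero-point energy at B3LYP-D3(BJ)/def2-SVP in the gas phase lowers the barrier, counted from the reactant at its lowest located minimum, by 1.7 kcal/mol.

The enthalpy of activation is the heat content of the saddle point minus that of the reactant, with vibrations and thermal motion included, at constant pressure. For this quantity the climb stands at a 19.1 kcal/mol barrier in enthalpy above the reactant at its lowest located minimum at ωB97M-V/def2-TZVP//B3LYP-D3(BJ)/def2-SVP in the gas phase.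

Harmonic free energy gives an 18.8 kcal/mol barrier in free energy (harmonic, 1 atm) above the reactant at its lowest located minimum at ωB97M-V/def2-TZVP//B3LYP-D3(BJ)/def2-SVP in the gas phase. Going from electronic energy to free energy (harmonic, 1 atm) at B3LYP-D3(BJ)/def2-SVP in the gas phase lowers the barrier, counted from the reactant at its lowest located minimum, by 1.8 kcal/mol. Low modes after Grimme give an 18.7 kcal/mol barrier in free energy (low modes after Grimme, 1 atm) above the reactant at its lowest located minimum at ωB97M-V/def2-TZVP//B3LYP-D3(BJ)/def2-SVP in the gas phase. The molar standard state comes with an 18.8 kcal/mol barrier in free energy (harmonic, 1 M) above the reactant at its lowest located minimum at ωB97M-V/def2-TZVP//B3LYP-D3(BJ)/def2-SVP in the gas phase in the harmonic treatment and an 18.7 kcal/mol barrier in free energy (low modes after Grimme, 1 M) above the reactant at its lowest located minimum at ωB97M-V/def2-TZVP//B3LYP-D3(BJ)/def2-SVP in the gas phase with the Grimme treatment.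

Where does the count begin? The figures so far share one zero. A second starting point gives a 19.4 kcal/mol barrier in electronic energy above the minimum at the reactant end of the path at ωB97M-V/def2-TZVP//B3LYP-D3(BJ)/def2-SVP in the gas phase.

Where does the step lead? The path ends with a -43.3 kcal/mol reaction energy in electronic energy between the minima at the two ends of the path at ωB97M-V/def2-TZVP//B3LYP-D3(BJ)/def2-SVP in the gas phase. The lighter level has a -49.0 kcal/mol reaction energy in electronic energy between the minima at the two ends of the path at B3LYP-D3(BJ)/def2-SVP in the gas phase. The separated products show a -38.5 kcal/mol reaction energy in electronic energy between the separate, relaxed molecules of the two sides at ωB97M-V/def2-TZVP//B3LYP-D3(BJ)/def2-SVP in the gas phase. The blind forecast of -40.0 kcal/mol for the reaction energy in electronic energy between the separate, relaxed molecules of the two sides at ωB97M-V/def2-TZVP//B3LYP-D3(BJ)/def2-SVP in the gas phase came out 1.5 kcal/mol too low, which counts as a hit.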